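The bonds to make and break carry their atom labels in the drawn step, `COC(OC)[C:2]([C-:9](C(F)(F)F)[N+:6](C)=[CH2:7])=[O:1]>>COC(OC)[C:2]1=[C:9](C(F)(F)F)[N:6](C)[CH2:7][O:1]1`. The step drawn here, read from left to right, is a ring closure of an acyl azomethine ylide to a 4-oxazoline. On the left stands one open-chain molecule, `[CH2:7]=[N+:6](C)[C-:9]([C:2](=[O:1])C(OC)OC)C(F)(F)F`. Its C2 is a ketone carbon, doubly bonded to O1 and singly bonded to C9. C9 carries a formal minus charge and N6 a formal plus charge, and N6-C7 is drawn as a double bond out to a methylene carbon. On the right stands again one molecule, `COC(OC)[C:2]1=[C:9](C(F)(F)F)[N:6](C)[CH2:7][O:1]1`, which has a five-membered ring and no formal charges. The new bond is C7-O1, joining the methylene carbon to the ketone oxygen. Both of its ends belong to the same molecule, four bonds apart along the chain C7, N6, C9, C2, O1, so a ring closes. The drawing shows no bond broken outright. N6-C7 drops to a single bond. C2-O1 drops to a single bond as well, and O1 becomes the ring oxygen. C9-C2 rises to a double bond, which lies inside the ring. C2 bears a dimethoxymethyl group, whose two methoxy groups sit on one carbon. C9 bears a trifluoromethyl group. N6 bears a methyl group, and C7 bears two hydrogens. Energies, geometries and harmonic frequencies alike come from B3LYP-D3(BJ)/def2-SVP, gas phase; the two reaction energies told here are taken between the reactant and the product, each at its lowest located minimum, as the product side's energy less the reactant side's; the class is one in which one molecule becomes another. This step's reaction energy is -7.4 kcal/mol in electronic energy and -6.4 kcal/mol with zero-point energy: a correction of +1.0 kcal/mol. Every vibration keeps some energy even at absolute zero, its zero-point energy, and the correction is the change of that energy; as many molecules leave as entered, and what changes is how stiff the vibrations are. Class aside, over 17,607 computed steps in which one molecule becomes another, none larger than 26 non-hydrogen atoms, the corrections have their median at 0.0 kcal/mol; -0.9 kcal/mol to +1.9 kcal/mol holds four in five; a step of an unknown class can go by the rule by the count of molecules: its electronic reaction energy alone, with a margin of 1.9 kcal/mol. In this one class 55 steps are counted: median correction +1.1 kcal/mol, four fifths of them between +0.9 kcal/mol and +1.3 kcal/mol; this step's own correction lies inside that range. For a further step of the class: add 1.1 kcal/mol to its electronic reaction energy to obtain the one with zero-point energy; margin 0.2 kcal/mol, that range's farthest reach from its median, which covers at least four in five of the counted steps; it is the correction's spread that the margin measures: how accurate the reaction energy is at this level is another matter. On this step the rule by the count of molecules adds nothing: -7.4 kcal/mol against -6.4 kcal/mol computed, 1.0 kcal/mol apart, inside the count's margin of 1.9 kcal/mol. By the class's rule the estimate is -7.4 kcal/mol plus 1.1 kcal/mol, or -6.3 kcal/mol: a gap of 0.1 kcal/mol to the computed -6.4 kcal/mol, inside that rule's margin of 0.2 kcal/mol; the nearer estimate is the class's. With the geometries unchanged, a better level, ωB97M-V/def2-TZVP, gives this step an electronic reaction energy of -14.9 kcal/mol.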